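What sits at the reacting atoms, as drawn in `C[CH:5]=[O:3].C[C:9]1=N[C:8]1(C)[OH:6]>>C[CH:5]([OH:3])/[C:9](C)=N\[C:8](C)=[O:6]`: on C5 a methyl group and a hydrogen, on C9 a methyl group, on C8 a methyl group and the hydroxyl oxygen O6, which carries H6. The bonds that change in this step: a carbon-carbon bond forms, a hydrogen-oxygen bond forms, a carbon-carbon bond breaks, a hydrogen-oxygen bond breaks, a carbon-oxygen single bond becomes a double bond and a carbon-oxygen double bond becomes a single bond; the members of its class, steps that start from two molecules, drawn from a public data set and recomputed here, share this pattern. In the steps of one class the same bonds change and the same ones share an atom; the members have at most 10 non-hydrogen atoms.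

One partner is acetaldehyde, `C[CH:5]=[O:3]`, with C5 doubly bonded to O3. The other, `C[C:9]1=N[C:8]1(C)[OH:6]`, is an azirine: a three-membered ring of C9, C8 and one nitrogen, with a double bond between C9 and that nitrogen and a single bond from the nitrogen to the saturated carbon C8. C5-C9 forms between the aldehyde carbon and the doubly bonded ring carbon. H6 passes from O6 to O3: O6-H6 breaks and O3-H6 forms. C8-C9 breaks, and that opens the three-membered ring. C8-O6 rises to a double bond and C5-O3 drops to a single bond. At the saddle point C5, O3, H6, O6, C8 and C9 form a ring of six atoms. New in the open-chain product `C[C:8](=[O:6])/N=[C:9](/C)[CH:5](C)[OH:3]`: C5 bears a methyl group, a hydrogen, the hydroxyl oxygen O3 and C9, and C8 is a carbonyl carbon bearing a methyl group and the nitrogen.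

Barriers from the separated molecules, in electronic energy, in the gas phase, on geometries optimised at B3LYP-D3(BJ)/def2-SVP. At B3LYP-D3(BJ)/def2-SVP this step's barrier is 22.4 kcal/mol, at ωB97M-V/def2-TZVP 31.0 kcal/mol: a move by +8.6 kcal/mol. That move has a median of +9.9 kcal/mol in its class (119 steps computed alike) and runs from +7.4 kcal/mol to +12.7 kcal/mol in eight of ten: this step lies inside that span. The barrier at ωB97M-V/def2-TZVP of a next step computed alike is estimated by its barrier at B3LYP-D3(BJ)/def2-SVP with the class's median added, give or take 2.8 kcal/mol: of the steps counted, eight of ten or more bear that out. Taken as it is, this step's barrier at B3LYP-D3(BJ)/def2-SVP misses the one at ωB97M-V/def2-TZVP by 8.6 kcal/mol; with the median added it reads 32.3 kcal/mol and misses by 1.3 kcal/mol: within the allowance. This step belongs to the 119 steps counted.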